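Trust only what is drawn. In the reaction `CN1[CH2:5][C:4]([Si](C)(C)C)=[C:7](C)[CH2:3]1>>Cn1[cH:5][c:4]([Si](C)(C)C)[c:7](C)[cH:3]1.[H][H]` the ring nitrogen carries a methyl group and is bonded to both C3 and C5. C3 holds H3, and C5 holds H5. C5 is bonded to C4, which bears the trimethylsilyl group. C3 is bonded to C7, which bears a methyl group. C4 and C7 share the double bond of the ring as drawn. H5-C5 and C3-H3 break, and H5-H3 forms. As drawn, from left to right, this step is a loss of dihydrogen from a five-membered ring (a 1,4-elimination across the ring).

The forecaster pictured one cyclic transition state for these three bonds and expected a single saddle point, with no intermediate and a path in one stage. The forecaster reasoned that two strong carbon-hydrogen bonds would have to stretch at once while H5-H3 was only partly formed; it judged the height of the barrier from that. The forecaster reasoned that both saturated carbons stood beside the same nitrogen and that the difference in substituents was small and remote; it expected the two carbon-hydrogen bonds to break together. The forecaster expected a central transition state, with H5-H3 partly built and both carbon-hydrogen bonds stretched at the saddle point.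

All of that is expectation so far. What does the calculation say? The level is B3LYP-D3(BJ)/def2-SVP in the gas phase and the energies are given in electronic energy, unless something else is named; a barrier is counted from the minimum at the reactant end of the path. By bond order is meant the Wiberg bond order in the IAO basis.

At the opening point, how far apart are H5 and H3? 5% into the stretch of the path in which the bonds change, the electronic energy at B3LYP-D3(BJ)/def2-SVP in the gas phase stands at 21.1 kcal/mol above the minimum at the reactant end of the path; H5-H3 is 1.67 Å long (bond order 0.05), H5-C5 is 1.19 Å long (0.85), C3-H3 is 1.20 Å long (0.84).

Where on the path does the saddle lie? The transition state comes at 35% of the stretch of the path in which the bonds change. The blind forecast that the transition state would be central holds: the three forming and breaking bonds have made 45% of their change in bond order at the transition state, on average: by that measure (under 40% early, over 60% late) it is central; where it lies on the way, in per cent of the stretch, is another measure.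

How high is that saddle? The calculation gives a barrier in electronic energy above the minimum at the reactant end of the path at ωB97M-V/def2-TZVP//B3LYP-D3(BJ)/def2-SVP in the gas phase that comes to 47.0 kcal/mol. Beside it stands a barrier in electronic energy above the minimum at the reactant end of the path at B3LYP-D3(BJ)/def2-SVP in the gas phase that comes to 44.8 kcal/mol. The blind forecast of 47.0 kcal/mol for the barrier in electronic energy above the minimum at the reactant end of the path at B3LYP-D3(BJ)/def2-SVP in the gas phase lies 2.2 kcal/mol over the calculated value.

Do C3-H3 and H5-C5 part company anywhere on the path? Along the path C3-H3 and H5-C5 change together. Does one of them run ahead at the saddle? C3-H3 and H5-C5 are about equally far along at the transition state. Where does each bond reach its midpoint? H5-C5 is half changed at 36% of the stretch of the path in which the bonds change, and C3-H3 is half changed at 36% of that stretch. And the new bond between the two hydrogens? H5-H3 is half changed at 41% of that stretch.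

What of H3, passing from C3 to H5? The blind forecast that the two bonds would change together along the path holds: along the path C3-H3 and H5-H3 change together.

Is there any pause along the way? The forecast that the path would run in one stage holds: along the path the bonds change in one stage.

How much of H5-C5 and C3-H3 remains at a point past the saddle? 76% into the stretch of the path in which the bonds change, the electronic energy at B3LYP-D3(BJ)/def2-SVP in the gas phase stands at 24.6 kcal/mol above the minimum at the reactant end of the path; H5-H3 is 0.78 Å long (bond order 0.87), H5-C5 is 1.94 Å long (0.09), C3-H3 is 1.94 Å long (0.09).

At 76% of that stretch the path is not yet at its end: the energy there lies 22.4 kcal/mol above the minimum at the product end of the path. The step as a whole comes to a reaction energy in electronic energy between the minima at the two ends of the path at B3LYP-D3(BJ)/def2-SVP in the gas phase that comes to 2.2 kcal/mol.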